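`O=Cc1cccc([C:5]#[N+:1][S-:9])c1.C[CH:3]=[CH2:2]>>C[C@@H:3]1[S:9][N:1]=[C:5](c2cccc(C=O)c2)[CH2:2]1`

`O=Cc1cccc([C:5]#[N+:1][S-:9])c1.CO[CH:3]=[CH2:2]>>CO[C@@H:3]1[S:9][N:1]=[C:5](c2cccc(C=O)c2)[CH2:2]1`

As drawn, from left to right, either reaction is a 1,3-dipolar cycloaddition of a nitrile sulfide to an alkene.

A single group separates the two reactions: on C3 of the alkene, the methyl member carries a methyl group and the methoxy member a methoxy group, bound to C3 through its oxygen. The partner common to both members is a benzene ring with two substituents in meta relation, an aldehyde group and the nitrile sulfide unit. That unit is a chain of three atoms, C5, N1 and S9, attached to the ring through C5. C5 is triple-bonded to N1, which bears a formal positive charge, and S9 bears a formal negative charge. The alkene of the methyl member is propene, and that of the methoxy member is methoxyethene; in each, the methylene end C2 is double-bonded to C3. Two bonds form in both members, C5-C2 and S9-C3, and no bond is drawn as breaking. C2-C3 drops to a single bond, and C5-N1 is a double bond in the product. The changed group stands directly on C3, a reacting atom and one end of the new bond S9-C3. Each product is a neutral five-membered ring of S9, N1, C5, C2 and C3. In it, C5 bears the benzene ring with its aldehyde group unchanged, C2 is a ring methylene, and C3 carries hydrogen and the methyl or methoxy group, drawn with one configuration.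

No structure is optimised anew in the solvent model: the geometries are the gas-phase ones; for either member a barrier is the height above the separated molecules; electronic energy and the level B3LYP-D3(BJ)/def2-SVP apply to every barrier here; a gap is called only where it is larger than 1.0 kcal/mol.

In the gas phase, the methyl member has a barrier of 4.2 kcal/mol and the methoxy member one of 2.9 kcal/mol, a gap of 1.3 kcal/mol with the methoxy member as the lower.

In a conductor-like polarizable continuum model of toluene one finds a barrier of 5.3 kcal/mol for the methyl member and of 3.8 kcal/mol for the methoxy member: the methoxy member has the lower barrier, by 1.5 kcal/mol.

From the gas phase to the conductor-like model of toluene the methyl member's barrier moves by +1.1 kcal/mol and the methoxy member's by +0.9 kcal/mol; taken as the methoxy member's barrier less the methyl member's, the gap is -1.3 kcal/mol in the gas phase and -1.5 kcal/mol in the conductor-like model of toluene, a move of 0.2 kcal/mol.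

Over 523 counted pairs, made of 366 reactions of this class, a gap moves by 0.3 kcal/mol in the median where a barrier moves by 1.5 kcal/mol (sizes alone), and by 0.6 kcal/mol or less in eight pairs of ten; of the 284 pairs whose gap is called in the gas phase, the order in the conductor-like model of toluene is the same in 258, the reverse in none and too close to call in 26; this pair is among those counted.

Turning to a further pair of the class, the gap in the gas phase stands for the gap in the conductor-like model of toluene, give or take 0.6 kcal/mol in eight cases of ten; a barrier by itself moves by 1.5 kcal/mol in the median, at least twice as far as a gap (0.3 kcal/mol); what is counted is what the change of medium does to a pair's gap, not the error of the continuum model.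

This pair's gap moves by 0.2 kcal/mol, within the allowance of 0.6 kcal/mol; the pair's order holds: the methoxy member has the lower barrier in the gas phase and in the conductor-like model of toluene.

How often such an estimate holds was counted on some computed cases of the class; for further cases it may hold less often.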